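`CC(C)(c1cccc(Cl)c1)[C:2]#[CH:6].C[S:1][OH:9]>>CC(C)(c1cccc(Cl)c1)[C:2](=[CH2:6])[S@@:1](C)=[O:9]`

`CC(C)(F)[C:2]#[CH:6].C[S:1][OH:9]>>CC(C)(F)[C:2](=[CH2:6])[S@:1](C)=[O:9]`

The two reactions drawn here belong to one class: read from left to right, each is a syn addition of a sulfenic acid to an alkyne over five centres, giving the vinyl sulfoxide.

The single change between the two structures is one group on the side chain of the alkyne. In the 3-chlorophenyl member, the alkyne is terminal: C6 carries one hydrogen, and the internal carbon C2 is bonded to a quaternary carbon bearing two methyl groups and a 3-chlorophenyl ring, whose chlorine stands meta to the point of attachment. In the fluoro member, that quaternary carbon bears the same two methyl groups and a fluorine atom in place of the ring. The partner is the same sulfenic acid in both reactions: S1 carries a methyl group and is bonded to O9, and O9 carries H9.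

In both members, C6-H9 forms, C2-S1 forms and O9-H9 breaks, and the C6-C2 triple bond of the alkyne is drawn as a double bond in the product. The changed group is bonded to neither C2 nor C6. It stands on the quaternary carbon next to C2, and that carbon neither gains nor loses a bond.

Each product is a vinyl sulfoxide. C2 carries S1 and the side chain, C6 is a methylene end that holds the former H9, and S1 carries its methyl group and O9, with the sulfur-oxygen bond drawn double.

For either member a barrier is the height above the separated molecules; no structure is optimised anew for either level: the geometries are those of B3LYP-D3(BJ)/def2-SVP; at 1.0 kcal/mol or less a gap counts as too close to call; the numbers compared are electronic energies in the gas phase.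

For the 3-chlorophenyl member the barrier at M06-2X/def2-TZVP is 10.2 kcal/mol, for the fluoro member it is 8.8 kcal/mol: the fluoro member has the lower barrier, by 1.4 kcal/mol.

At ωB97M-V/def2-TZVP one finds a barrier of 9.5 kcal/mol for the 3-chlorophenyl member and of 8.5 kcal/mol for the fluoro member; the gap, 1.0 kcal/mol, is too close to call.

The barriers move by -0.7 kcal/mol for the 3-chlorophenyl member and by -0.3 kcal/mol for the fluoro member between M06-2X/def2-TZVP and ωB97M-V/def2-TZVP; the gap, the fluoro member's barrier less the 3-chlorophenyl member's, goes from -1.4 kcal/mol to -1.0 kcal/mol: a move of 0.4 kcal/mol.

Taking the counted pairs of the class together, 217 pairs of 172 reactions, 0.7 kcal/mol is the median size of a barrier's move and 0.2 kcal/mol that of a gap's; eight of ten gaps move by 0.4 kcal/mol or less; where the gap is called at M06-2X/def2-TZVP, in 104 pairs, the order holds at ωB97M-V/def2-TZVP in 95, turns in none and is too close to call in 9; this pair is one of those counted.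

As for a further pair of this class, take the gap at M06-2X/def2-TZVP as the estimate of the gap at ωB97M-V/def2-TZVP, usually to within 0.4 kcal/mol; the barriers themselves move at least twice as far: 0.7 kcal/mol in the median against 0.2 kcal/mol; what is counted is what the change of level does to a pair's gap, not the error of either level.

The gap of this pair moves by 0.4 kcal/mol, which lies within the 0.4 kcal/mol that covers eight cases of ten; the order of the two is called at M06-2X/def2-TZVP and too close to call at ωB97M-V/def2-TZVP.

How often such an estimate holds was counted on some computed cases of the class; for further cases it may hold less often.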